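`[Pd+:6]<-1(<-[n:3]2ccccc2-c2cccc[n:5]21)[CH2:1][CH2:4]c1cc(c2c(c1)[nH]cn2)[N+]([O-])=O`

The groups beside Pd6 are a chelate held through N3 and N5 and a two-carbon arm, with C1 on the metal and C4 next along, and C4 carries a benzimidazole with a nitro group on its six-membered ring. The step reads `[Pd+:6]<-1(<-[n:3]2ccccc2-c2cccc[n:5]21)[CH2:1][CH2:4]c1cc(c2c(c1)[nH]cn2)[N+]([O-])=O>>[PdH+:6]<-1<-2(<-[n:3]3ccccc3-c3cccc[n:5]23)<-[CH2:1]=[CH:4]1c1cc2c(nc[nH]2)c(c1)[N+]([O-])=O`. In kind, the step is a beta-hydride elimination at cationic palladium. Arrows mark atoms through which ligands lend electrons to the metal, and arrows from neighbouring carbons stand for one side-on hold. The source of the coordinates and energies is OrbMol v2 (a neural network potential). In the drawing Pd6-H4 forms while C4-H4 breaks; C4 joins Pd6 as part of the bound alkene. In the starting complex Pd6 holds bipyridine. At the start H4 and C4 are held by Pd6 in an agostic contact, which the drawing omits. The whole holds a single positive charge, and no counterion was included. At the start C1 stands across Pd6 from N3, at the end the former H4 from N5, and no rearranged form was calculated.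

A forecaster was given a note on the starting form, the drawing and the kind of step, and no number. It reasoned that the start was already an agostic cation, with the C4-H4 bond filling the one open site the chelate left, so much of the distortion had been paid for and only the move of H4 to the metal and the turning of C1 and C4 into a side-on alkene remained. It judged the chelate a weak, rigid donor that, along with the positive charge, left Pd6 ready to accept hydride. It thought N3 would feel little change while the bond to N5 would stretch somewhat, and that the new hydride would make the step modestly uphill, with the saddle point still early in energy. It counted the aryl on C4 as a help to the forming double bond, but took the nitro group and electron-poor fused ring as drawing density from C4 as that carbon turned positive, which would hold the agostic minimum a little and lift the barrier over a plain aryl. It settled on a small barrier, with Pd6-H4 at the saddle nearly a finished hydride bond, a little longer than its final value, and C4-H4 substantially broken.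

Now the calculation. OrbMol v2 approximates ωB97M-V/def2-TZVPD; a small network taught at that level on like steps corrected the electronic energies. Zero-point energy is not part of the electronic energies, and a hydrogen moves in this step. Energies are gas-phase electronic energy, measured from the starting minimum. The path climbs over an activation barrier of 3.5 kcal/mol. The path began from a single initial conformer. The end minus the start comes to 0.0 kcal/mol, and the two count as level. For the barrier the guess was 5.0 kcal/mol, 1.5 kcal/mol too high.

Before the step Pd6-C4 is 2.26 Å, at the saddle point 2.24 Å. Before the step Pd6-C1 is 2.00 Å, at the saddle point 2.08 Å, after the step 2.20 Å. C1-C4 moves from 1.47 Å through 1.40 Å in the transition structure to 1.37 Å. Pd6-N5 is 2.07 Å before the step, 2.14 Å in the transition state and 2.19 Å after the step. Pd6-N3 comes to 2.10 Å in the transition state, against 2.13 Å before the step and 2.07 Å after the step. C4-H4 runs from 1.25 Å before the step to 1.72 Å at the saddle point, and the guess of 1.52 Å for C4-H4 at the saddle point was 0.20 Å too short. At the saddle point Pd6-H4 is 1.54 Å, after the step 1.51 Å, and on Pd6-H4 at the saddle point the forecaster named 1.61 Å, which is 0.07 Å too long.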